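The question: which bonds does the step `Cl/[CH:5]=[CH:1]/[CH2:6][N:7]=[N+:8]=[N-:9]>>Cl[C@H:5]([N:9]=[N+:8]=[N-:7])[CH:1]=[CH2:6]` make and break, and what margin belongs on a further step of its class?

C5 carries the chlorine and one hydrogen, and a double bond joins it to C1. C6 is a methylene carbon between C1 and N7, and N7 is one end of the azide chain N7, N8, N9. As drawn, from left to right, this step is a [3,3]-sigmatropic shift of an allylic azide (Winstein rearrangement). The reactant `[N-:9]=[N+:8]=[N:7][CH2:6]/[CH:1]=[CH:5]/Cl` is a three-carbon chain with the chlorine at one end and the azide at the other. In the product `[CH2:6]=[CH:1][C@H:5](Cl)[N:9]=[N+:8]=[N-:7]`, C5 bears four different groups: the chlorine, a hydrogen, N9 of the azide and C1, and the drawing fixes its configuration. C1 and C6 form a vinyl group with C6 as a terminal methylene. N9-C5 is the new bond, and N7-C6 is lost. C1-C5 drops to a single bond, and C6-C1 rises to a double bond. N7 is the free terminal nitrogen of the product azide.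

The energies are electronic, in the gas phase; both levels are run on one set of geometries, from B3LYP-D3(BJ)/def2-SVP; by reaction energy is meant the difference between the reactant and the product, each at its lowest located minimum. At M06-2X/def2-TZVP this step's reaction energy is -0.2 kcal/mol; at ωB97M-V/def2-TZVP it is -0.5 kcal/mol: the reaction energy shifts by -0.3 kcal/mol. In this class, with 108 steps counted, the median shift is -0.7 kcal/mol and eight of ten fall between -1.0 kcal/mol and -0.1 kcal/mol; this step, one of those counted, lies inside that span. Given a further step of the class, take 0.7 kcal/mol off its reaction energy at M06-2X/def2-TZVP to estimate the one at ωB97M-V/def2-TZVP, with a margin of 0.6 kcal/mol, that span's farthest reach from its median; the margin is on the shift between the two levels alone, not on how accurate either level is. This step by the rule: -0.2 kcal/mol less 0.7 kcal/mol comes to -0.9 kcal/mol, against -0.5 kcal/mol at ωB97M-V/def2-TZVP; the difference, 0.4 kcal/mol, is inside the margin.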